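What is the barrier of the step `N#C[C:1]1=[CH:8][CH:2]=[CH:3]CC1.N#C[C:4]#[CH:6]>>N#C[C@:1]12CC[C@H:3]([CH:2]=[CH:8]1)[CH:6]=[C:4]2C#N`, and how does its value depend on the kind of energy and on the starting point of the count? A cyano group sits on C1, one end of the diene unit C1-C8-C2-C3, and a second cyano group sits on C4, one end of the triple bond C4-C6. C3 and C6 each carry one hydrogen, and two methylene groups link C3 back to C1 in a six-membered ring. Two bonds must form, C1-C4 and C3-C6. C1-C8 and C2-C3 drop to single bonds, C8-C2 rises to a double bond, and the triple bond C4-C6 becomes a double bond. At the transition state the reacting atoms form a ring of six atoms. As drawn, from left to right, this step is a Diels-Alder reaction with an alkyne as the dienophile.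

The forecaster reasoned that the ring would hold the diene unit in the shape it needs and spare a conformational penalty. The forecaster judged the electronic matching to be less than ideal, with an acceptor on each partner. It thought the orientation that puts the two cyano groups on neighbouring carbons electronically less favoured. The small alkyne, with both ends reactive, should still keep the barrier in the range of activated partners. For the reaction energy, the forecaster expected an exothermic step, reasoning that the triple bond would become a double bond and that two strong sigma bonds would form.

Now to the height: what follows is electronic energy at ωB97M-V/def2-TZVP on geometries from B3LYP-D3(BJ)/def2-SVP in the gas phase, with each barrier counted from the separated molecules, wherever nothing else is named. The calculation gives a 23.2 kcal/mol barrier at ωB97M-V/def2-TZVP//B3LYP-D3(BJ)/def2-SVP in the gas phase, in electronic energy, above the separated molecules. On the height of this climb, the blind forecast of 22.0 kcal/mol for the barrier in electronic energy above the separated molecules at ωB97M-V/def2-TZVP//B3LYP-D3(BJ)/def2-SVP in the gas phase turned out 1.2 kcal/mol too low, which counts as a hit.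

Zero-point energy is the vibrational energy that a molecule keeps even at absolute zero. With this term in the count, the step has a 24.1 kcal/mol barrier at ωB97M-V/def2-TZVP//B3LYP-D3(BJ)/def2-SVP in the gas phase, in electronic energy with zero-point energy, above the separated molecules. Enthalpy brings a 23.5 kcal/mol barrier at ωB97M-V/def2-TZVP//B3LYP-D3(BJ)/def2-SVP in the gas phase, in enthalpy, above the separated molecules. Free energy comes next, with a 35.3 kcal/mol barrier at ωB97M-V/def2-TZVP//B3LYP-D3(BJ)/def2-SVP in the gas phase, in free energy (harmonic, 1 atm), above the separated molecules. The Grimme treatment of the low modes yields a 35.7 kcal/mol barrier at ωB97M-V/def2-TZVP//B3LYP-D3(BJ)/def2-SVP in the gas phase, in free energy (low modes after Grimme, 1 atm), above the separated molecules. The change of standard state leaves a 33.4 kcal/mol barrier at ωB97M-V/def2-TZVP//B3LYP-D3(BJ)/def2-SVP in the gas phase, in free energy (harmonic, 1 M), above the separated molecules and a 33.8 kcal/mol barrier at ωB97M-V/def2-TZVP//B3LYP-D3(BJ)/def2-SVP in the gas phase, in free energy (low modes after Grimme, 1 M), above the separated molecules.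

The complex of the two partners is a second zero, and from it the climb comes out as a 27.6 kcal/mol barrier at ωB97M-V/def2-TZVP//B3LYP-D3(BJ)/def2-SVP in the gas phase, in electronic energy, above the complex of the two partners. From this zero, the harmonic treatment has a 31.4 kcal/mol barrier at ωB97M-V/def2-TZVP//B3LYP-D3(BJ)/def2-SVP in the gas phase, in free energy (harmonic, 1 atm), above the complex of the two partners. The Grimme treatment there stands at a 29.8 kcal/mol barrier at ωB97M-V/def2-TZVP//B3LYP-D3(BJ)/def2-SVP in the gas phase, in free energy (low modes after Grimme, 1 atm), above the complex of the two partners. How far apart do the two zeros lie? Counted from the complex of the two partners the barrier in electronic energy at B3LYP-D3(BJ)/def2-SVP in the gas phase is 5.7 kcal/mol higher than counted from the separated molecules. One caution: in a basis of this size each partner borrows the other's basis functions once the two are close, which lowers the complex and the transition state by a few kcal/mol against the separated molecules (basis-set superposition).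

The path ends with a reaction energy of -45.0 kcal/mol at ωB97M-V/def2-TZVP//B3LYP-D3(BJ)/def2-SVP in the gas phase, in electronic energy, between the minima at the two ends of the path. The same path carries a reaction energy of -40.0 kcal/mol at B3LYP-D3(BJ)/def2-SVP in the gas phase, in electronic energy, between the minima at the two ends of the path. The step also has a reaction energy of -49.4 kcal/mol at ωB97M-V/def2-TZVP//B3LYP-D3(BJ)/def2-SVP in the gas phase, in electronic energy, between the separate, relaxed molecules of the two sides. The blind forecast of -42.0 kcal/mol for the reaction energy in electronic energy between the separate, relaxed molecules of the two sides at ωB97M-V/def2-TZVP//B3LYP-D3(BJ)/def2-SVP in the gas phase turned out 7.4 kcal/mol too high.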